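The ring of reacting atoms at the saddle point of `CC(C)(C)/[CH:2]=[CH:4]/[CH2:3][O:8][C:5](C(F)(F)F)=[NH:6]>>CC(C)(C)[C@@H:2]([CH:4]=[CH2:3])[NH:6][C:5](C(F)(F)F)=[O:8]` has six members in a chair: N6, C5, O8, C3, C4 and C2, taken round the ring, with C2 joined back to N6. Read along the reactant, the same atoms form an open chain. C2 carries the tert-butyl group and one hydrogen, and a double bond, drawn trans, joins it to C4, which bears one hydrogen. C3 is a methylene group between C4 and O8. O8 links C3 to C5, the imidate carbon, which carries the trifluoromethyl group. C5 has a double bond to N6, and N6 bears one hydrogen. The two ends of the chain, N6 and C2, share no bond in the reactant.

In the product the nitrogen stands on C2. N6-C2 forms, and O8-C3 breaks. At the carbon end, C3-C4 rises to a double bond and C4-C2 drops to a single bond, so the double bond now lies at the far end of the three-carbon unit, as a vinyl group on C2. At the other end, C5-O8 rises to a double bond and N6-C5 drops to a single bond, so C5 is now the carbonyl carbon of a trifluoroacetamide, and N6 is its amide nitrogen, still bearing its hydrogen. C2 has four different substituents in the product: the tert-butyl group, hydrogen, N6 and the vinyl group. It is drawn as one stereocentre. Reactant and product are isomers, with no atom gained or lost. How high is the saddle point of this chair?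

Each number in a solvent rests on single points at the gas-phase geometries, in electronic energy at B3LYP-D3(BJ)/def2-SVP, and is set against the gas phase; the barrier is counted from the minimum at the reactant end of the path; up to 0.5 kcal/mol counts as about the same. The calculation finds a barrier of 29.9 kcal/mol in the gas phase for passage through the chair. For acetonitrile, the conductor-like model lowers the barrier by 3.1 kcal/mol; SMD lowers it by 3.2 kcal/mol. For toluene, the conductor-like model lowers the barrier by 1.7 kcal/mol; SMD lowers it by 1.4 kcal/mol. Acetonitrile leaves the barrier 1.4 kcal/mol below where toluene leaves it, both in the conductor-like model. The charges are IAO charges. The labelled atoms are the six of the chain as drawn, N6, C5, O8, C3, C4 and C2: at them N6-C2 forms, O8-C3 breaks, C5-O8 and C3-C4 rise to double bonds, and N6-C5 and C4-C2 drop to single bonds. Signs aside, the labelled atoms bear about as much charge at the transition state as at the reactant end of the path. Of every 100 steps computed alike whose labelled atoms bear about as much charge, signs aside, at the transition state, acetonitrile in the conductor-like model lowers the barrier in 54, leaves it about the same in 33 and raises it in 13: this step is one of the 54 with the lower barrier; in SMD acetonitrile lowers this step's barrier.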